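`[CH:1]#[N+:4][NH-:6].C/[CH:2]=[CH:3]/[N+](=O)[O-]`

Two bonds have to be made: C1-C3 forms and N6-C2 forms. Nothing is broken outright as drawn. The partners are `[CH:1]#[N+:4][NH-:6]`, a chain of three heavy atoms with C1 at one end and N6 at the other, and `C/[CH:2]=[CH:3]/[N+](=O)[O-]`, an alkene in which C2 carries the methyl group and C3 carries the nitro group. The product is `C[C@H:2]1[NH:6][N:4]=[CH:1][C@@H:3]1[N+](=O)[O-]`.

What can be read off the drawings? C1 is bonded to N4 and N4 to N6, while C2 is bonded to C3, so the two new bonds close a ring. The ring of the product has five members. C1-N4 is drawn triple at the start and drops to a double bond. C3-C2 is drawn double at the start and drops to a single bond. The methyl and nitro groups stay where they were, on neighbouring ring carbons.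

Three questions are open. Where on the path does the transition state lie? How high is it? Do the two new bonds change together or one after the other?

Two conventions are needed before any value appears. On energies: unless something else is named, an energy here is an electronic energy at B3LYP-D3(BJ)/def2-SVP in the gas phase, and a barrier is counted from the complex of the two partners. On the electronic description: the charges are IAO charges and the bond orders are of Wiberg's kind, in the IAO basis.

The place to start looking is the reactant end of the path, at the two gaps between the partners, one between the carbon ends and one between nitrogen and carbon. In the calculation, at 26% of the stretch of the path in which the bonds change the electronic energy at B3LYP-D3(BJ)/def2-SVP in the gas phase is 8.4 kcal/mol above the complex of the two partners, with C1-C3 at 2.47 Å (bond order 0.15), N6-C2 at 2.35 Å (0.19).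

Where, then, is the top? The computed path has its answer: the transition state comes at 35% of the stretch of the path in which the bonds change. The reacting atoms there form a ring of five atoms.

How high is that top? The path's own level yields a barrier of 9.1 kcal/mol in electronic energy above the complex of the two partners at B3LYP-D3(BJ)/def2-SVP in the gas phase. A second energy on the same geometry comes out as a barrier of 9.7 kcal/mol in electronic energy above the complex of the two partners at ωB97M-V/def2-TZVP//B3LYP-D3(BJ)/def2-SVP in the gas phase.

Beyond the top, the thing to watch is the same pair of distances, now close to the product end, where the ring is all but drawn. In the calculation's path, at 99% of the stretch of the path in which the bonds change the electronic energy at B3LYP-D3(BJ)/def2-SVP in the gas phase is 45.7 kcal/mol below the complex of the two partners, with C1-C3 at 1.61 Å (bond order 0.94), N6-C2 at 1.61 Å (0.91).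

One question is left, that of the sequence of the two ring-closing bonds. Each can be followed by its bond order from one end of the path to the other, and the two courses can be laid side by side. On that count, along the path N6-C2 and C1-C3 change together.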